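`N#C[C:1]#[N+:4][O-:5].C[C:7](C)=[CH:8]C#N>>C[C:7]1(C)[O:5][N:4]=[C:1](C#N)[C@@H:8]1C#N`

`N#C[C:1]#[N+:4][O-:5].COC(=O)[CH:8]=[C:7](C)C>>COC(=O)[C@@H:8]1[C:1](C#N)=[N:4][O:5][C:7]1(C)C`

Read from left to right, both reactions drawn here are of one class: each is a 1,3-dipolar cycloaddition of a nitrile oxide to an alkene.

Unchanged between the cyano member and the methoxycarbonyl member: the nitrile oxide, and the whole reacting core. In the nitrile oxide, C1 carries a cyano group of its own and is triple-bonded to N4, and N4 is bonded to O5; formally N4 is plus and O5 minus. The alkene has two methyl groups on C7, and C8 carries one hydrogen plus one further group. Two bonds form, C1-C8 and O5-C7, so each alkene carbon ends up tied to one end of the nitrile oxide. C1-N4 drops to a double bond and C8-C7 drops to a single bond. Nothing breaks outright. Now the one change, the group on C8: a cyano group in the cyano member, a methoxycarbonyl group in the methoxycarbonyl member. That group is attached directly to C8, an atom of the new C1-C8 bond. Products: each is an isoxazoline, a five-membered ring of C1, N4, O5, C7 and C8, uncharged as drawn. C1 still has its cyano group, C7 its two methyls, and C8 its hydrogen and the varied group.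

The kind of energy and the level stay the same throughout: electronic energy, at B3LYP-D3(BJ)/def2-SVP; the energies in both media rest on the geometries optimised in the gas phase; which barrier is the lower is said only for gaps over 1.0 kcal/mol; for either member a barrier is the height above the separated molecules.

In the gas phase, the cyano member has a barrier of 12.0 kcal/mol and the methoxycarbonyl member one of 8.2 kcal/mol; between the two lies a gap of 3.8 kcal/mol, the methoxycarbonyl member being the lower.

In a conductor-like polarizable continuum model of toluene one finds a barrier of 12.4 kcal/mol for the cyano member and of 8.8 kcal/mol for the methoxycarbonyl member; the methoxycarbonyl member's is the lower by 3.6 kcal/mol.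

The change from the gas phase to the conductor-like model of toluene moves the cyano member's barrier by +0.4 kcal/mol and the methoxycarbonyl member's by +0.6 kcal/mol: the gap (the methoxycarbonyl member's barrier less the cyano member's) goes from -3.8 kcal/mol to -3.6 kcal/mol and so moves by 0.2 kcal/mol.

With 781 pairs of 884 reactions of this class counted, the median size of a barrier's move is 0.9 kcal/mol, that of a gap's move 0.2 kcal/mol; 0.4 kcal/mol or less is the move of eight gaps in ten; the order that is called in the gas phase, in 445 pairs, stands in the conductor-like model of toluene in 420, is turned round in none and is too close to call in 25; this pair is among those counted.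

When a further pair of the class is taken up, the gap in the gas phase stands for the gap in the conductor-like model of toluene, give or take 0.4 kcal/mol in eight cases of ten; the barriers themselves move at least twice as far: 0.9 kcal/mol in the median against 0.2 kcal/mol; these numbers are on the change of medium alone, not on how true the continuum model is.

The gap of this pair moves by 0.2 kcal/mol, which lies within the 0.4 kcal/mol that covers eight cases of ten; the order of the two holds, with the methoxycarbonyl member the lower in the gas phase as in the conductor-like model of toluene.

How often such an estimate holds was counted on some computed cases of the class; for further cases it may hold less often.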